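I start with what is drawn. One partner is `N/[CH:3]=[CH:4]\C[CH3:5]`. An amino group sits on C3. C3 and C4 share a double bond. From C4 a methylene carbon runs on to the methyl carbon C5, and H5 is one of the hydrogens on C5. The other partner is `[O:1]=[CH2:2]`, a bare carbonyl with only hydrogens on C2. The product is `N[CH:3]([CH2:2][OH:1])[CH:4]1C[CH2:5]1`. It has a three-membered ring, an amino group on C3 and a hydroxymethyl arm.

Now I list the bonds. C3-C2 forms. C4-C5 forms and closes the small ring. O1-H5 forms. C5-H5 breaks. C2-O1 drops to a single bond. C3-C4 drops to a single bond. The reacting atoms are O1, C2, C3, C4, C5 and H5. They make a ring of six atoms at the transition state.

What would one expect from the drawing alone? The forecaster reasoned that the amino group pushes electron density toward C4, so that attack through C3 would go against the polarization. It reasoned that the carbonyl partner carries no activating group. It thought that closing a three-membered ring and lifting H5 off a plain methyl carbon would both be costly. The barrier was therefore expected to be very high. The forecaster argued that C3 and C2 could begin to pair electrons while H5 still sat on C5. The transfer of H5 to O1 should then come afterward, pulled by charge gathering on O1. The forecaster judged that much reorganization would have to be done ahead of any reward from the new ring and the hydroxyl group, so the transition state should be late. It pictured a path in two stages over one saddle.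

I fix the conventions, then I walk the path. On energies: barriers are counted from the complex of the two partners; unless something else is named they are given in electronic energy, in the gas phase, at B3LYP-D3(BJ)/def2-SVP. On bonding: by bond order is meant the Wiberg bond order in the IAO basis.

I stop in the middle of the stretch and look at all four bonds that form or break. In the calculation, at 50% of the stretch of the path in which the bonds change the electronic energy at B3LYP-D3(BJ)/def2-SVP in the gas phase is 54.3 kcal/mol above the complex of the two partners, with C4-C5 at 2.10 Å (bond order 0.24), O1-H5 at 1.45 Å (0.23), C3-C2 at 1.76 Å (0.63), C5-H5 at 1.20 Å (0.68).

Where is the top? I commit to its place: the transition state comes at 54% of the stretch of the path in which the bonds change. The climb comes out as a 55.1 kcal/mol barrier in electronic energy above the complex of the two partners at B3LYP-D3(BJ)/def2-SVP in the gas phase. A second level on the same geometry finds a 57.5 kcal/mol barrier in electronic energy above the complex of the two partners at ωB97M-V/def2-TZVP//B3LYP-D3(BJ)/def2-SVP in the gas phase. On the height, the blind forecast of 55.0 kcal/mol for the barrier in electronic energy above the complex of the two partners at B3LYP-D3(BJ)/def2-SVP in the gas phase came out 0.1 kcal/mol too low, which counts as a hit.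

How does the position of the saddle read? The blind forecast that the transition state would be late does not hold: judged by how far the bond changes have come, the transition state is central.

Next I ask which bond carries the change at the top. For the two carbon-carbon contacts, at the transition state, C3-C2 is further along than C4-C5. For the hydrogen, at the transition state, C5-H5 and O1-H5 are about equally far along.

I move past the saddle and look at H5 again, and at the small ring. Here at 74% of the stretch of the path in which the bonds change the electronic energy at B3LYP-D3(BJ)/def2-SVP in the gas phase is 33.9 kcal/mol above the complex of the two partners, with C4-C5 at 1.94 Å (bond order 0.76), O1-H5 at 0.98 Å (0.73), C3-C2 at 1.62 Å (0.91), C5-H5 at 1.69 Å (0.12).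

Now the sequence over the whole path. The computed midpoints speak for the new bonds at C2 and at O1: C3-C2 is half changed at 42% of the stretch of the path in which the bonds change, and O1-H5 is half changed at 58% of that stretch. Turning to the sequence itself: the blind forecast that C3-C2 would change before O1-H5 along the path holds: along the path C3-C2 changes before O1-H5.

One question is left, the shape of the path. The forecast that the path would run in two stages does not hold: the path runs in one stage.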